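What happens in this ring closure, and how high is its barrier?

Good question, and the groups on the reacting atoms are the place to start: `c1ccc([C:6]#[N+:8][N-:1][C:3](c2ccncc2)=[O:4])cc1>>c1ccc(-[c:6]2[o:4][c:3](-c3ccncc3)[n:1][n:8]2)cc1`.

As drawn, from left to right, this step is a ring closure of an N-acyl nitrile imine to a 1,3,4-oxadiazole.

Take the reactant from the left. C6 carries a phenyl group, and a triple bond joins it to N8. N8 has a formal positive charge and a single bond to N1. N1 has a formal negative charge and is singly bonded to both N8 and C3. C3 has a double bond to O4 and carries a pyridine ring, joined through the ring carbon opposite the pyridine nitrogen. The atoms C6, N8, N1, C3 and O4 make an open chain, with C6 at one end and O4 at the other. The phenyl group stands on one end of this chain, and the pyridine ring stands on the carbon next to the other end. The two formal charges sit on neighbouring nitrogen atoms, and the molecule as a whole is neutral.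

Now the changes. One bond forms: C6-O4, between the two ends of the chain. C3-O4 drops to a single bond. N1-C3 gains double-bond character. C6-N8, drawn as a triple bond in the reactant, is drawn as a ring bond in the product. No bond breaks. The nitrogen-nitrogen bond remains, and the phenyl group and the pyridine ring keep their places on the chain.

The product holds a new five-membered ring, made of one oxygen, two carbons and two nitrogens. In it, C6 bears the phenyl group, C3 bears the pyridine ring, and O4 stands between them. The formal charges are gone.

B3LYP-D3(BJ)/def2-SVP for energies, geometries and harmonic frequencies alike, an ideal gas at 298.15 K and 1 atm; in this class one molecule passes through the saddle point, and barriers count from the reactant at its lowest located minimum. The Gibbs free energy of activation is the electronic barrier plus the changes in zero-point energy and thermal enthalpy, plus the entropy term, which is minus the temperature times the change in entropy. This reaction's barrier: 6.7 kcal/mol in electronic energy, 7.2 kcal/mol in free energy; the correction is +0.5 kcal/mol. By itself the entropy term is +1.5 kcal/mol: on one molecule's way to the saddle point, translation and nearly all rotation stay as they were. 97 reactions of the class are counted: their median correction is +0.8 kcal/mol, and four of five run from +0.4 kcal/mol to +1.4 kcal/mol; here it lies inside that range. Among these reactions a correction of +0.8 kcal/mol brought the electronic barrier to the one in free energy, within a margin of 0.6 kcal/mol, in at least four cases in five. For this reaction the sum is 7.5 kcal/mol, the computed barrier 7.2 kcal/mol: a gap of 0.3 kcal/mol, inside the margin.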